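`COC(=O)[C:8](C(C)=O)=[N+:4]=[N-:3].FC(F)(F)OC[C:5]#[CH:7]`

Two bonds have to be made, C8-C7 and N3-C5, and the drawing marks none to be broken outright. Here is the step in full, with labels on the reacting atoms: `COC(=O)[C:8](C(C)=O)=[N+:4]=[N-:3].FC(F)(F)OC[C:5]#[CH:7]>>COC(=O)[C@@:8]1(C(C)=O)[N:4]=[N:3][C:5](COC(F)(F)F)=[CH:7]1`. The step drawn here, read from left to right, is a 1,3-dipolar cycloaddition of a diazo compound to an alkyne.

Take nothing on trust and read the left side atom by atom. C8 is the diazo carbon. It carries the ester group and the acetyl group, and it is joined to N4, which is joined to N3. N4 has a formal positive charge and N3 a formal negative one. The alkyne ends in C7, which bears a hydrogen, and in C5, which bears the methylene group with the trifluoromethoxy group on it.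

Now check the right side against that. Which atom goes with which is worth a second look: C8 meets C7, the end with the hydrogen, and N3 meets C5, the end with the methylene group. C8-C7 and N3-C5 close a ring of five atoms: C8, N4, N3, C5 and C7. C8-N4 drops to a single bond. C7-C5 is a triple bond on the left and a double bond in the ring. N4-N3 is drawn double on both sides, and both nitrogens are neutral on the right. C8 now has four single bonds and keeps both of its carbonyl groups.

A drawing holds no energies, and a sceptic wants to know what each number means. Unless something else is named, an energy here is an electronic energy at B3LYP-D3(BJ)/def2-SVP in the gas phase and a barrier is counted from the complex of the two partners. By bond order is meant the Wiberg bond order in the IAO basis.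

Where does the transition state lie? In the calculation, the transition state comes at 36% of the stretch of the path in which the bonds change.

What separates C8 from C7, and N3 from C5, at that point? By the calculation, once 36% of the stretch of the path in which the bonds change lies behind, the electronic energy at B3LYP-D3(BJ)/def2-SVP in the gas phase has come to 23.4 kcal/mol above the complex of the two partners; C8-C7 measures 2.18 Å (bond order 0.33), N3-C5 measures 2.20 Å (0.30).

How high is the transition state? The climb comes out as a 23.4 kcal/mol barrier at B3LYP-D3(BJ)/def2-SVP in the gas phase, in electronic energy, above the complex of the two partners. Beside it stands a 25.9 kcal/mol barrier at ωB97M-V/def2-TZVP//B3LYP-D3(BJ)/def2-SVP in the gas phase, in electronic energy, above the complex of the two partners.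

The path runs in one stage.

Early or late, going by C8-C7 and N3-C5? Early or late is judged here by the bond orders: on average the two forming bonds have come 30% of their way at the transition state (early under 40%, late over 60%), which makes it early; the place on the way, in per cent of the stretch, is a second measure.

What do C8-C7 and N3-C5 measure further along the stretch? On the computed path, once 76% of the stretch of the path in which the bonds change lies behind, the electronic energy at B3LYP-D3(BJ)/def2-SVP in the gas phase has come to 1.0 kcal/mol below the complex of the two partners; C8-C7 measures 1.70 Å (bond order 0.86), N3-C5 measures 1.80 Å (0.79).

Careful here: at 76% of that stretch the path is not yet at its end: the energy there lies 28.0 kcal/mol above the minimum at the product end of the path. The step as drawn comes with a reaction energy of -29.0 kcal/mol at B3LYP-D3(BJ)/def2-SVP in the gas phase, in electronic energy, between the minima at the two ends of the path.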